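A: How high is the barrier for this azide and this alkene, and how far does the number depend on the level of theory?

B: Two new bonds have to be made in `N#Cc1cccc([N:9]=[N+:5]=[N-:7])c1.CO/[CH:3]=[CH:1]/C>>CO[C@H:3]1[N:7]=[N:5][N:9](c2cccc(C#N)c2)[C@@H:1]1C`: N9-C1 and N7-C3. Alongside them, N9-N5 drops to a single bond, and C1-C3 drops to a single bond as well. Look at what each atom carries: N9 bears the benzene ring with the cyano group, C3 bears the methoxy group, and C1 bears the methyl group. The new ring of the product holds C3, N7, N5, N9 and C1, which makes five atoms.

The step drawn here, read from left to right, is a 1,3-dipolar cycloaddition of an azide to an alkene.

At the saddle point the reacting atoms form a ring of five atoms. That saddle point and the minima on both sides were optimised at B3LYP-D3(BJ)/def2-SVP, and every other level we use is a single point on those structures. Two questions are open now. How high is the barrier at each level? And how far does each number stand from the one at the geometry's own level?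

We need a starting number. Here the level is B3LYP-D3(BJ)/def2-SVP in the gas phase, energies are told in electronic energy and a barrier is measured from the separated molecules, save where something else is named. For this step the calculation has a 14.9 kcal/mol barrier at B3LYP-D3(BJ)/def2-SVP in the gas phase, in electronic energy, above the separated molecules.

Now the single points, and there are three of them. The first keeps the name of the geometry's functional and changes the basis set. It yields an 18.1 kcal/mol barrier at B3LYP-D3(BJ)/def2-TZVP//B3LYP-D3(BJ)/def2-SVP in the gas phase, in electronic energy, above the separated molecules. The second keeps that basis set and puts another functional in place. Here we find an 18.1 kcal/mol barrier at PBE0-D3(BJ)/def2-TZVP//B3LYP-D3(BJ)/def2-SVP in the gas phase, in electronic energy, above the separated molecules. The third pairs yet another functional with the basis set of the geometry's level. Its result is a 20.0 kcal/mol barrier at ωB97X-D/def2-SVP//B3LYP-D3(BJ)/def2-SVP in the gas phase, in electronic energy, above the separated molecules.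

Now the reaction energies, taken in the same order. The geometry's own level has a reaction energy of -28.3 kcal/mol at B3LYP-D3(BJ)/def2-SVP in the gas phase, in electronic energy, between the separate, relaxed molecules of the two sides. The first single point comes to a reaction energy of -22.4 kcal/mol at B3LYP-D3(BJ)/def2-TZVP//B3LYP-D3(BJ)/def2-SVP in the gas phase, in electronic energy, between the separate, relaxed molecules of the two sides. The second brings a reaction energy of -31.2 kcal/mol at PBE0-D3(BJ)/def2-TZVP//B3LYP-D3(BJ)/def2-SVP in the gas phase, in electronic energy, between the separate, relaxed molecules of the two sides. The third closes the series with a reaction energy of -34.9 kcal/mol at ωB97X-D/def2-SVP//B3LYP-D3(BJ)/def2-SVP in the gas phase, in electronic energy, between the separate, relaxed molecules of the two sides.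

That leaves your second question, so let us return to the barriers and set each one beside our starting number. Take the levels once again in the order we have used. With B3LYP-D3(BJ)/def2-SVP as the reference, B3LYP-D3(BJ)/def2-TZVP//B3LYP-D3(BJ)/def2-SVP gives a barrier, counted from the separated molecules, that is 3.2 kcal/mol higher, in electronic energy in the gas phase. Next, with B3LYP-D3(BJ)/def2-SVP as the reference, PBE0-D3(BJ)/def2-TZVP//B3LYP-D3(BJ)/def2-SVP gives a barrier, counted from the separated molecules, that is 3.2 kcal/mol higher, in electronic energy in the gas phase. And for the third single point, with B3LYP-D3(BJ)/def2-SVP as the reference, ωB97X-D/def2-SVP//B3LYP-D3(BJ)/def2-SVP gives a barrier, counted from the separated molecules, that is 5.1 kcal/mol higher, in electronic energy in the gas phase.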